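Start with the groups on and next to the reacting atoms, as drawn here: `C[C@]1(c2ccc(F)cc2)C[C@@H:6]2[C:1](=O)[O:5][C@H:2]1[CH:9]=[CH:3]2>>O=[C:1]=[O:5].C[C@]1(c2ccc(F)cc2)C[CH:6]=[CH:3][CH:9]=[CH:2]1`.

As drawn, from left to right, this step is a retro-Diels-Alder loss of carbon dioxide from the bicyclic adduct of a 2-pyrone and an alkene.

What do you see at C2 and C6? These are the two bridgeheads of the bicycle. Each carries one hydrogen, and three bridges of two atoms each run between them. Take the lactone bridge: C6 holds the carbonyl carbon C1, C1 holds its carbonyl oxygen and the ring oxygen O5, and O5 is joined to C2. Then take the alkene bridge: C9 stands on C2, C3 stands on C6, a double bond joins C9 and C3, and each of these two carbons carries one hydrogen. And the third bridge? It holds no reacting atom. A methylene group stands on C6, and on C2 stands a quaternary carbon with a methyl group and a para-fluorophenyl group.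

Which bonds have to go? Two bonds break: C6-C1 and C2-O5. That removes the whole lactone bridge, C1 with both its oxygens, as one molecule. What becomes of that bridge? O5-C1 rises to a double bond, and C1 now bears two double bonds to oxygen: this is carbon dioxide, `O=C=O`.

What becomes of the rest? C6-C3 rises to a double bond, C9-C2 rises to a double bond, and C3-C9 drops to a single bond. The bicycle has become a single ring of six atoms, the cyclohexadiene `C[C@@]1(c2ccc(F)cc2)[CH:2]=[CH:9][CH:3]=[CH:6]C1`. C6 and C2 each keep one hydrogen and are now alkene carbons, and the quaternary carbon is the one stereocentre left.

In this class one molecule passes through the saddle point; level, geometries and harmonic frequencies: B3LYP-D3(BJ)/def2-SVP, gas phase; both barriers count from the reactant at its lowest located minimum. The energy that vibrations keep at absolute zero, the zero-point energy, differs between starting point and saddle point: that difference is added. 31.9 kcal/mol in electronic energy, 29.5 kcal/mol with zero-point energy: a correction of -2.4 kcal/mol. Over 59 counted reactions of the class: a median of -2.7 kcal/mol, -2.8 kcal/mol to -2.5 kcal/mol for four in five. For a further reaction of the class: its electronic barrier less 2.7 kcal/mol, margin 0.2 kcal/mol: enough in at least four of five counted reactions. 31.9 kcal/mol less 2.7 kcal/mol leaves 29.2 kcal/mol; computed: 29.5 kcal/mol; the gap, 0.3 kcal/mol, lies outside the margin. With the geometries unchanged, a better level, ωB97M-V/def2-TZVP, gives this step an electronic barrier of 39.2 kcal/mol.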